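In `C/[N:6]=[CH:8]/[CH:4]=[CH:2]\[O:3][C:7](=O)C1CCCC1>>C[N:6](/[CH:8]=[CH:4]\[CH:2]=[O:3])[C:7](=O)C1CCCC1`, N6-C7 has to be made and O3-C7 has to be broken. The step drawn here, read from left to right, is a 1,5-shift of an acyl group from oxygen to nitrogen. The reactant is an enol ester. O3 is bonded to the alkene carbon C2 and to the carbonyl carbon C7, and C7 also bears a cyclopentyl group. C2 is double-bonded to C4, and C4 is single-bonded to C8. C8 is double-bonded to N6, an imine nitrogen that carries a methyl group. Each of C2, C4 and C8 bears one hydrogen, and neither molecule has a formal charge. The product is an amide with an aldehyde at the end of its chain. N6 is bonded to three carbons: the methyl carbon, C8 and the amide carbonyl carbon C7. Along the chain, N6-C8 drops to a single bond and C8-C4 rises to a double bond, which gives an enamide unit at N6. C4-C2 drops to a single bond and C2-O3 rises to a double bond. O3 is the aldehyde oxygen, bonded to C2 alone, and C2 is the aldehyde carbon. Only the level of the energy changes: the geometries are those of B3LYP-D3(BJ)/def2-SVP; reaction energies are differences between the reactant and the product, each at its lowest located minimum; the comparison is of electronic energies in the gas phase. From B3LYP-D3(BJ)/def2-SVP to ωB97M-V/def2-TZVP this step's reaction energy goes from -7.8 kcal/mol to -4.2 kcal/mol; the shift is +3.6 kcal/mol. For this class (156 counted steps), the median shift is +2.6 kcal/mol and eight of ten fall between +0.7 kcal/mol and +3.4 kcal/mol; this step is among those counted and lies over that span. On a further step of the class, add 2.6 kcal/mol to its reaction energy at B3LYP-D3(BJ)/def2-SVP to estimate the one at ωB97M-V/def2-TZVP, with a margin of 1.9 kcal/mol, as far as that span reaches from the median; the margin tells how well the one level can stand in for the other in this class, not how accurate either is. For this step the rule yields -7.8 kcal/mol plus 2.6 kcal/mol, that is -5.2 kcal/mol, against -4.2 kcal/mol at ωB97M-V/def2-TZVP; the difference, 1.0 kcal/mol, is inside the margin; a step beyond the span's end nearer the median can still lie inside the margin, which is the span's longer side.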